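The reactant `[CH3:1]/[N:2]=[C:5](\N)[CH:7]=[O:8]` is a short chain. The imine nitrogen N2 carries the methyl carbon C1 on one side and is doubly bonded to C5 on the other. C5 bears an amino group and the formyl carbon C7, whose oxygen is O8. H1 is one of the hydrogens on C1.

What has to happen to reach `[CH2-][N+]1=C(N)[C@H]1O`? With labels the step reads `N/[C:5](=[N:2]\[CH3:1])[CH:7]=[O:8]>>N[C:5]1=[N+:2]([CH2-:1])[C@@H:7]1[OH:8]`. N2-C7 forms, and this closes a three-membered ring of N2, C5 and C7. C1-H1 breaks and O8-H1 forms, so the hydrogen goes from the methyl carbon to the oxygen. As drawn, the product carries a positive formal charge on N2 and a negative one on C1, and the former carbonyl carbon now holds a hydroxyl group.

What would one expect from these structures alone? The forecaster reasoned that the hydrogen leaves a methyl group with nothing to assist it and that a carbanion is left beside a positive nitrogen. It reasoned that the small ring with its double bond is costly as well, so that the product should lie high and the barrier should be very large. With the product so high and so much geometry to change, the transition state was expected to be late.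

On the sequence, the forecaster expected C1-H1 to stretch first. It reasoned that moving H1 toward O8 polarises the carbonyl group and makes N2 willing to attack C7. The ring bond should then lock in only near the end. From this timing the forecaster inferred a path in two stages, hydrogen motion and then ring closure.

Before following the path, two conventions are needed. For the energies, the level is B3LYP-D3(BJ)/def2-SVP in the gas phase and the energies are given in electronic energy, unless something else is named; a barrier is counted from the minimum at the reactant end of the path. For the bonds, the bond orders are of Wiberg's kind, in the IAO basis and the charges are IAO charges.

Where do the three bonds stand in the middle of the path? The thing to look at is the distance from N2 to C7 beside the position of H1: 50% into the stretch of the path in which the bonds change, the electronic energy at B3LYP-D3(BJ)/def2-SVP in the gas phase stands at 45.4 kcal/mol above the minimum at the reactant end of the path; O8-H1 is 2.46 Å long (bond order 0.02), N2-C7 is 1.75 Å long (0.46), C1-H1 is 1.11 Å long (0.92).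

Which bond moves first, then? The blind forecast that C1-H1 would change before N2-C7 along the path does not hold: along the path C1-H1 lags behind N2-C7. The two bonds to the hydrogen are tied to each other: along the path O8-H1 and C1-H1 change together.

Does this timing divide the path? As to its shape, the blind forecast that the path would run in two stages does not hold: the path runs in one stage.

Next comes the top of the climb, where the hydrogen between C1 and O8 is what to watch. In the calculation, 88% into the stretch of the path in which the bonds change, the electronic energy at B3LYP-D3(BJ)/def2-SVP in the gas phase stands at 85.5 kcal/mol above the minimum at the reactant end of the path; O8-H1 is 1.12 Å long (bond order 0.56), N2-C7 is 1.58 Å long (0.72), C1-H1 is 1.70 Å long (0.31).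

Where on the path does the saddle lie? The transition state comes at 88% of the stretch of the path in which the bonds change.

How does that place the transition state? The blind forecast that the transition state would be late holds: judged by how far the bond changes have come, the transition state is late.

How high is the climb? The path itself has an 85.5 kcal/mol barrier in electronic energy above the minimum at the reactant end of the path at B3LYP-D3(BJ)/def2-SVP in the gas phase. A single-point energy on the same geometries yields an 87.9 kcal/mol barrier in electronic energy above the minimum at the reactant end of the path at ωB97M-V/def2-TZVP//B3LYP-D3(BJ)/def2-SVP in the gas phase. Concerning the height, the blind forecast of 75.0 kcal/mol for the barrier in electronic energy above the minimum at the reactant end of the path at B3LYP-D3(BJ)/def2-SVP in the gas phase was 10.5 kcal/mol too low.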